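Reading the groups off `[N-:6]=[N+:9]=[O:5].COc1cccc(C[C:3]#[CH:4])c1>>COc1cccc(C[c:3]2[n:6][n:9][o:5][cH:4]2)c1`: C4 is the terminal alkyne carbon and bears one hydrogen, and C3, its neighbour across the triple bond, bears a methylene group linked to a benzene ring, with a methoxy group meta to that methylene. As drawn, from left to right, this step is a 1,3-dipolar cycloaddition of nitrous oxide to an alkyne. The nitrous oxide is a chain of three atoms: N6 at one end with a formal negative charge, N9 in the middle with a formal positive charge, and O5 at the other end, with a double bond drawn on each side of N9. Neither end atom carries a substituent. Two bonds form: O5-C4 joins the oxygen end to the terminal carbon, and N6-C3 joins the nitrogen end to the carbon with the methylene group. O5-N9 drops to a single bond, and C3-C4 drops from a triple to a double bond. The product has no formal charges, and its five-membered ring runs C3, N6, N9, O5, C4.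

Barriers are heights above the separated molecules; a solvent model enters by single points alone, on the geometries optimised in the gas phase; every barrier here is an electronic energy at B3LYP-D3(BJ)/def2-SVP. The barrier of this step is 25.1 kcal/mol in a conductor-like polarizable continuum model of acetonitrile, 24.0 kcal/mol in the SMD (solvation model based on density) continuum model of acetonitrile: the change of model shifts the barrier by -1.1 kcal/mol. Looking at all 99 counted steps of this class, the shifts centre on a median of -1.1 kcal/mol, with eight of ten inside -1.2 kcal/mol to -0.7 kcal/mol; this step, itself counted, lies within that span. When a further step of the class is taken up, to get the barrier in the SMD model of acetonitrile, take 1.1 kcal/mol off the one in the conductor-like model of acetonitrile; the margin that goes with the estimate is 0.4 kcal/mol, the span's greatest distance from the median; the margin tells how well the one model's barrier can stand in for the other's, nothing on either model's accuracy. Put to this step, the rule gives 25.1 kcal/mol less 1.1 kcal/mol, or 24.0 kcal/mol: to the tenth the barrier computed in the SMD model of acetonitrile; had nothing been taken off, 1.1 kcal/mol would lie between the two.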